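Every bond stays on both sides of this step. The thiazole ring, the central benzene ring and the benzoylamino arm all keep their atoms. I look at the molecule.

`c1ccccc1C(=O)Nc1ccc[c:2](c1)[C:3]([NH:6][c:4]1sccn1)=[O:5]`

The moving part is C3-N6. What happens here is a turn around the bond from carbon to nitrogen in an N-aryl amide. C3 holds O5 and joins C2 on the central ring. N6 holds H6 and C4 of the thiazole. Behind coordinates and energies stands the neural network potential OrbMol v2.

The forecaster had the structures, the kind of step and a remark on the starting form, and no number. It reasoned that the thiazole lay almost flat in the amide plane at the start, with its sulfur facing O5 and its ring nitrogen tucked beside H6, which stabilised that form unusually well. Rotation would give up that contact and push the thiazole toward the ring holding C2, forcing either ring or both to twist, while the carbonyl and N6-H6 dipoles aligned less favourably. The end therefore had to lie clearly uphill, further than in a simple anilide. The barrier was reduced, it argued, because the electron-poor thiazole competed for the lone pair on N6 and the ring on C3 donated into the carbonyl, leaving weaker double-bond character than in an alkyl amide. At the saddle that lone pair could still conjugate with the thiazole, which softened the cost further, although the sulfur contact at the start pushed the other way. Amide resonance was lost at the top, it judged, and C3-N6 stretched toward a single bond, held back a little by its unsaturated neighbours.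

Now the calculation. I start with the geometry. In the first minimum C4 stands on the side of O5, and in the second minimum H6 does. In the first minimum the torsion O5-C3-N6-H6 is about 175°, at the transition state 68°, in the second minimum about 10°. The torsion angle O5-C3-N6-C4 is about 0° in the first minimum, -61° in the transition structure and about -155° in the second minimum. Where do the groups on N6 go at the top? At the saddle point both groups on N6 lean toward O5, one on each face of the carbonyl plane. What does the axis do? C3-N6 passes from 1.37 Å through 1.45 Å at the transition state to 1.38 Å. For the axis at the saddle point the forecast was 1.43 Å, 0.02 Å too short. Does N6 hold its shape? In the first minimum the sum of the three bond angles at N6 is 360°, at the transition state about 340°, in the second minimum 358°. I check the carbonyl and its neighbour. In the first minimum C3-O5 is 1.22 Å, at the transition state 1.20 Å, in the second minimum 1.21 Å. C3-C2 measures 1.48 Å at the saddle, against 1.50 Å in the first minimum and 1.49 Å in the second minimum. Does the central ring stay still? A turn about C2-C3 comes with the motion. I note the limits of this path. Just one of the two paths over the top was computed. I also note the level behind the numbers. OrbMol v2 approximates ωB97M-V with def2-TZVPD.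

Now the energies. Numbers mean gas-phase electronic energy, measured from the starting form. What does the climb cost? The path has a barrier of 16.4 kcal/mol. The barrier comes from one initial conformer. The guess for the barrier, 15.0 kcal/mol, was 1.4 kcal/mol too low. I also read 9.9 kcal/mol for the reverse step. Where does the end sit? The end lies 6.5 kcal/mol above the start. The forecast of 6.0 kcal/mol for the end minus the start proved 0.5 kcal/mol too low.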